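What does one methyl group on the end of the diene do to the barrier when a nitroso compound adds across that diene?

Let us begin with what the drawings tell us, before any number. The hydrogen member pairs the diene `[CH2:6]=[CH:1][CH:5]=[CH2:3]` with the nitroso compound `C[N:2]=[O:9]`. Its two diene ends, C6 and C3, are both bare methylene ends. The methyl member uses the diene `[CH2:3]=[CH:5]/[CH:1]=[CH:6]/C` with that nitroso compound. The one change is a methyl group on C6. C3 remains a methylene end in both members, and N2 carries a methyl group in both. O9 carries no group at all.

Now see what has to happen. C6-N2 forms, and C3-O9 forms. C1-C5 rises to a double bond, while C6-C1 and C5-C3 each drop to a single bond. N2-O9 drops to a single bond as well. The product holds a ring of six atoms. The varied group therefore stands directly on an atom that receives a new bond, which makes it worth thinking about before looking at any result.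

Here is how a forecaster reasoned from the structures alone. The forecaster reasoned that the nitroso group would be a strongly electron-poor partner. It reasoned that the diene should push electron density into the low empty orbital of that group. It thought a methyl group on C6 should act as a mild donor and should ease bond formation. The forecaster expected some penalty from the methyl groups meeting as C6-N2 closes. It expected that penalty to take back only part of the electronic gain. The forecaster expected the methyl member to have the lower barrier, and it also guessed a size for the gap.

What follows is electronic energy at ωB97M-V/def2-TZVP on geometries from B3LYP-D3(BJ)/def2-SVP in the gas phase wherever nothing else is named, with each barrier counted from the separated molecules. The blind forecast that the methyl member would have the lower barrier holds: the barrier in electronic energy above the separated molecules at ωB97M-V/def2-TZVP//B3LYP-D3(BJ)/def2-SVP in the gas phase for the hydrogen member, 13.8 kcal/mol, is higher than that for the methyl member, 12.4 kcal/mol. Concerning the margin, the blind forecast of 1.5 kcal/mol for the gap by which the methyl member would lie below the other, both barriers taken in electronic energy above the separated molecules at ωB97M-V/def2-TZVP//B3LYP-D3(BJ)/def2-SVP in the gas phase, came out 0.1 kcal/mol too large, which counts as a hit. The barrier in electronic energy above the separated molecules at ωB97M-V/def2-TZVP//B3LYP-D3(BJ)/def2-SVP in the gas phase of the methyl member lies 1.4 kcal/mol below that of the hydrogen member.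

Next, let us look inside the two transition states. Each one is endo, with the reacting atoms in a ring of six. By bond order is meant the Wiberg bond order in the IAO basis, at B3LYP-D3(BJ)/def2-SVP. Take C6-N2 now, the bond at the carbon that carries the change, and set it beside C3-O9. C6-N2 is further along than C3-O9 at the transition state of the hydrogen member, and at the transition state of the methyl member, C6-N2 is further along than C3-O9. Now put the two members next to each other, bond by bond. The two members are about the same in the C6-N2 distance, the C3-O9 distance, the mean share of their change in bond order that the two forming bonds have made and the synchronicity, all at the transition state. Where on the path do these saddle points sit? The transition state is early in both members.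

And where does the step end, once the ring has closed? The reaction energy in electronic energy between the separate, relaxed molecules of the two sides at ωB97M-V/def2-TZVP//B3LYP-D3(BJ)/def2-SVP in the gas phase for the hydrogen member, -35.2 kcal/mol, is lower than that for the methyl member, -31.9 kcal/mol.

One more pair of numbers lets you judge for yourself how far the effect hangs on the method. The hydrogen member has a barrier for the hydrogen member of 4.5 kcal/mol in electronic energy above the separated molecules at B3LYP-D3(BJ)/def2-SVP in the gas phase. The methyl member has a barrier for the methyl member of 3.5 kcal/mol in electronic energy above the separated molecules at B3LYP-D3(BJ)/def2-SVP in the gas phase.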